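On first sight of the five-membered ring the forecaster thought that it would give up its sulfur and both oxygens as sulfur dioxide and leave a conjugated diene. The reaction in question is `O=[S:1]1(=O)[CH2:6][CH:7]=[C:3](C(F)F)[CH2:9]1>>O=[S:1]=O.FC(F)[C:3]([CH:7]=[CH2:6])=[CH2:9]`. What can be read from the drawing? The ring holds S1, C6, C7, C3 and C9. S1 carries the two oxygens, C6 and C9 are the methylene ends bonded to it, C7 and C3 share the double bond, and C3 bears the difluoromethyl group. C6-S1 and C9-S1 must break; C6-C7 and C3-C9 rise to double bonds, and C7-C3 drops to a single bond.

What sets the height of the climb? The forecaster reasoned that the cost of stretching two strong carbon-sulfur bonds would come due before the conjugation of the diene and the release of free sulfur dioxide paid anything back. From that cost the forecaster inferred a figure for the barrier. Would the two bonds go alike? The forecaster reasoned that the difluoromethyl group on C3 would offer its neighbour C9 little stabilization. The forecaster concluded that C6-S1 would be somewhat longer at the transition state and that C9-S1 would stay a little shorter. The forecaster guessed a figure for each length. And where on the path should the saddle point sit? The forecaster judged that bonds stretched this far and a diene only partly conjugated would put the transition state midway between reactant and products.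

What has to be settled before any of this can be tested? Whether a saddle point joins the two sides at all. The optimised structure has a single imaginary frequency of 304i cm-1, and the path runs in one stage. Any height needs its terms stated: the level is ωB97M-V/def2-TZVP//B3LYP-D3(BJ)/def2-SVP in the gas phase and the energies are given in electronic energy, unless something else is named; a barrier is counted from the reactant at its lowest located minimum. How high is the climb, then? The calculation gives a 34.0 kcal/mol barrier in electronic energy above the reactant at its lowest located minimum at ωB97M-V/def2-TZVP//B3LYP-D3(BJ)/def2-SVP in the gas phase. The blind forecast of 35.0 kcal/mol for the barrier in electronic energy above the reactant at its lowest located minimum at ωB97M-V/def2-TZVP//B3LYP-D3(BJ)/def2-SVP in the gas phase was 1.0 kcal/mol too high, which counts as a hit. What of the end of the path? Next comes a reaction energy in electronic energy between the separate, relaxed molecules of the two sides at ωB97M-V/def2-TZVP//B3LYP-D3(BJ)/def2-SVP in the gas phase that comes to 17.4 kcal/mol.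

Now the geometry: from where does each bond start, and where has it got to? The ring starts with C6-S1 measuring 1.84 Å at the reactant end of the path and C9-S1 measuring 1.84 Å. At the transition state the ring has C6-S1 measuring 2.43 Å at the transition state. The forecast of 2.40 Å for C6-S1 was 0.03 Å too short, which counts as a hit. The ring's other side has C9-S1 measuring 2.22 Å. The forecast of 2.32 Å for C9-S1 was 0.10 Å too long, which counts as a hit. What does the imaginary mode do to these two bonds? Of the stretching of the two breaking bonds in the imaginary mode, C6-S1 makes up 46%, and of the stretching of the two breaking bonds in the imaginary mode, C9-S1 makes up 54%.

How much bonding do these stretched contacts keep? To answer that, by bond order is meant the Wiberg bond order in the IAO basis, by charge the IAO charge, at B3LYP-D3(BJ)/def2-SVP. The transition state shows a bond order of 0.29 for C6-S1 at the transition state and a bond order of 0.40 for C9-S1. And the carbon frame? It has a bond order of 1.43 for C6-C7, a bond order of 1.33 for C3-C9 and a bond order of 1.45 for C7-C3. What of the sulfur itself? The atom shows a charge of 1.92 e on S1 at the reactant end of the path and then a charge of 1.52 e on S1 at the transition state. How far have the breaking bonds travelled? C6-S1 has made 61% of its change in bond order, and C9-S1 has made 48% of its change in bond order. The two breaking bonds have made 55% of their change in bond order on average. As to the place of the transition state on the path, the blind forecast that the transition state would be central holds: the transition state is central.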